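`N#C[C:11]1=[C:8](C#N)[C@@H:9]2[CH2:1][CH2:7][C@H:5]1[CH:2]=[C:4]2C1CC1`

Take C9-C1 and C5-C7, the two bonds that have to break, and read them off the reaction as drawn: `N#C[C:11]1=[C:8](C#N)[C@@H:9]2[CH2:1][CH2:7][C@H:5]1[CH:2]=[C:4]2C1CC1>>N#C[c:11]1[c:8](C#N)[cH:9][c:4](C2CC2)[cH:2][cH:5]1.[CH2:1]=[CH2:7]`. The step drawn here, read from left to right, is a retro-Diels-Alder loss of an alkene from a bicyclooctadiene to an arene.

What is the molecule on the left? Its eight ring carbons make up a cage of three two-carbon bridges, and any two of the bridges close a six-membered ring. The bridgeheads are C9 and C5, each with one hydrogen. One bridge is C8 and C11, joined by a double bond, with a cyano group on each. A second is C4 and C2, also joined by a double bond, with a cyclopropyl group on C4 and a hydrogen on C2. The third is C1 and C7, two methylene carbons joined by a single bond.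

What stands on the right? You find two molecules. One is ethene, made of C1 and C7. The other is a benzene ring of C9, C8, C11, C5, C2 and C4, with hydrogens on C9, C2 and C5.

Which bonds are new? The right side joins no pair of atoms that stood apart on the left. C7-C1 rises to a double bond. C9-C8, C9-C4, C11-C5 and C5-C2, each drawn single on the left, gain double-bond character in the ring. C8-C11 and C2-C4, drawn double on the left, become bonds of that ring.

What are the neighbours of the two bridgeheads? C9 has C8, with its cyano group, and C4, with its cyclopropyl group. C5 has C11, with its cyano group, and C2, with its hydrogen.

Both levels are run on one set of geometries, from B3LYP-D3(BJ)/def2-SVP; each reaction energy is taken between the separate, relaxed molecules of the two sides; the comparison is of electronic energies in the gas phase. This step's reaction energy is 4.0 kcal/mol at B3LYP-D3(BJ)/def2-SVP and -2.2 kcal/mol at B3LYP-D3(BJ)/def2-TZVP; that is a shift of -6.2 kcal/mol; so the reaction energy changes sign with the level. Over 149 counted steps of this class, the median shift is -6.1 kcal/mol, with eight of ten between -6.6 kcal/mol and -5.8 kcal/mol; among those counted, this step lies inside that span. Given a further step of the class, take 6.1 kcal/mol off the value at B3LYP-D3(BJ)/def2-SVP, and the result estimates that step's reaction energy at B3LYP-D3(BJ)/def2-TZVP; 0.5 kcal/mol is the margin, that span's farthest reach from its median; the margin tells how well the one level can stand in for the other in this class, not how accurate either is. Applied to this step, the rule turns 4.0 kcal/mol into -2.1 kcal/mol (less 6.1 kcal/mol); at B3LYP-D3(BJ)/def2-TZVP the calculation gives -2.2 kcal/mol; the difference, 0.1 kcal/mol, is inside the margin. This step's reaction energy is better taken from ωB97M-V/def2-TZVP, which on the same geometries gives +6.5 kcal/mol. In electronic energy the step is therefore uphill, not downhill.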